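Question: how does the allyl vinyl ether `C=CCOC(=C)c1ccccc1` pass through a boat-shaped ring of six reacting atoms to the ketone `C=CCCC(=O)c1ccccc1`, and where on that path does the barrier stand?

The structures come first. With labels the reaction is `c1ccc([C:8]([O:7][CH2:4][CH:3]=[CH2:2])=[CH2:5])cc1>>c1ccc([C:8](=[O:7])[CH2:5][CH2:2][CH:3]=[CH2:4])cc1`. C8 carries three things: the phenyl ring, the oxygen O7 and the terminal methylene C5, to which it is doubly bonded. O7 is joined through the methylene C4 to the allyl group, in which C3 is doubly bonded to the terminal methylene C2. Counting C5, C8, O7, C4, C3 and C2 gives the six atoms of the ring. C5-C2 forms. O7-C4 breaks. C8-O7 rises to a double bond, and C4-C3 rises to a double bond. C5-C8 drops to a single bond, and C3-C2 drops to a single bond. The phenyl ring stays on C8 and ends up next to the carbonyl group.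

What would one expect from these drawings alone? The forecaster reasoned that the boat would lie above the chair alternative, because the termini should be less well aligned in it. It thought that the phenyl group on C8 should bring the barrier down somewhat by conjugating with the developing carbonyl group. The forecaster judged the step to be strongly exothermic, so it expected an early transition state. It expected the carbon-oxygen bond to be stretched while the new carbon-carbon bond would still be long, so that O7-C4 would change before C5-C2. The forecaster pictured one event with no intermediate, so the path should run in one stage.

Now the path itself, from the reactant end. Two conventions are needed: what follows is electronic energy at B3LYP-D3(BJ)/def2-SVP in the gas phase wherever nothing else is named, with each barrier counted from the minimum at the reactant end of the path; and the bond orders are of Wiberg's kind, in the IAO basis and the charges are IAO charges. The place to look near the start of the stretch is the gap between the two methylene ends and the ether bond to C4: at 4% of the stretch of the path in which the bonds change the electronic energy at B3LYP-D3(BJ)/def2-SVP in the gas phase is 14.4 kcal/mol above the minimum at the reactant end of the path, with C5-C2 at 2.73 Å (bond order 0.04), O7-C4 at 1.49 Å (0.86).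

How high is the top? The calculation gives a 27.5 kcal/mol barrier in electronic energy above the minimum at the reactant end of the path at B3LYP-D3(BJ)/def2-SVP in the gas phase. Beside it stands a 33.0 kcal/mol barrier in electronic energy above the minimum at the reactant end of the path at ωB97M-V/def2-TZVP//B3LYP-D3(BJ)/def2-SVP in the gas phase. On the height, the blind forecast of 31.0 kcal/mol for the barrier in electronic energy above the minimum at the reactant end of the path at B3LYP-D3(BJ)/def2-SVP in the gas phase came out 3.5 kcal/mol too high.

Where is the top? According to the calculation, the transition state lies at 41% of the stretch of the path in which the bonds change. On its position, the blind forecast that the transition state would be early does not hold: judged by how far the bond changes have come, the transition state is central.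

Beyond the top the same two bonds are the ones to watch: at 51% of the stretch of the path in which the bonds change the electronic energy at B3LYP-D3(BJ)/def2-SVP in the gas phase is 26.2 kcal/mol above the minimum at the reactant end of the path, with C5-C2 at 2.28 Å (bond order 0.44), O7-C4 at 2.03 Å (0.30).

Do the bond changes come as one event? On the shape of the path, the blind forecast that the path would run in one stage holds: along the path the bonds change in one stage. For the two bonds singly, the calculation finds that O7-C4 is half changed at 38% of the stretch of the path in which the bonds change, and that C5-C2 is half changed at 55% of that stretch. On the sequence, the blind forecast that O7-C4 would change before C5-C2 along the path has the numbers leaning in its favour: they put O7-C4 ahead, though not by enough on every measure for a firm call.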